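Today we begin with the frontier orbitals of two molecules: partner A is `[S-:9][N+:8]#[C:4]C1OCCO1`, which bears C4, N8 and S9, and partner B is `C/[N:3]=[CH:2]/CC(F)(F)F`, which bears C2 and N3. Look at the occupied side, where you have the HOMO of partner A at -6.0 eV at B3LYP-D3(BJ)/def2-SVP and the HOMO of partner B at -7.2 eV at B3LYP-D3(BJ)/def2-SVP. And the empty side? There you have the LUMO of partner A at -0.7 eV at B3LYP-D3(BJ)/def2-SVP and the LUMO of partner B at -0.6 eV at B3LYP-D3(BJ)/def2-SVP. Pair each filled orbital with the empty one on the other molecule, and you get two gaps to compare. The gap from the HOMO of partner B to the LUMO of partner A at B3LYP-D3(BJ)/def2-SVP, 6.5 eV, is larger than the gap from the HOMO of partner A to the LUMO of partner B at B3LYP-D3(BJ)/def2-SVP, 5.5 eV.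

Now put both molecules on the board as one reaction: `C1COC([C:4]#[N+:8][S-:9])O1.C/[N:3]=[CH:2]/CC(F)(F)F>>C[N:3]1[S:9][N:8]=[C:4](C2OCCO2)[C@H:2]1CC(F)(F)F`. The step drawn here, read from left to right, is a 1,3-dipolar cycloaddition of a nitrile sulfide to an imine. This way round is one of two ways in which these two partners could add; calculation alone does not settle which way such partners take in an experiment.

Read the drawing atom by atom. C4 starts out bonded to N8 and to a ring carbon that carries two oxygens, and N8 holds S9 at the end of the chain. C2 is the imine carbon, doubly bonded to N3. C2 also carries a methylene group that bears a trifluoromethyl group, and N3 carries a methyl group. Two bonds must form: C4-C2 and S9-N3. C2-N3 drops to a single bond, and C4-N8 is drawn triple on the left and double on the right. The product carries a new five-membered ring holding sulfur and two nitrogens.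

What do you want to ask of this step? What does the saddle point look like, which partner hands over electrons, what does bending each partner cost, and how high is the climb?

Take the geometry. The saddle point, with a single imaginary frequency of 360i cm-1, has C4-C2 at 2.10 Å and S9-N3 at 2.58 Å at the transition state. At the other end of the path stand C4-C2 at 1.54 Å at the product end of the path and S9-N3 at 1.75 Å. Now for the electrons: by bond order is meant the Wiberg bond order in the IAO basis, by charge the IAO charge, at B3LYP-D3(BJ)/def2-SVP. The new bonds show C4-C2 with a bond order of 0.36 at the transition state and S9-N3 with a bond order of 0.29. The old multiple bonds show C4-N8 with a bond order of 2.08 and C2-N3 with a bond order of 1.59. Where does that place the saddle point on the path? The two forming bonds have made 34% of their change in bond order on average, and the saddle point is early. Is there a stopping place along the way? The path has a single stage.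

Which partner gives electrons? Partner A has given up 0.07 e of charge at the transition state, and partner B has taken up 0.07 e of charge at the transition state.

What does the bending cost? Before any energy, the convention: here the level is PBE0-D3(BJ)/def2-SVP//B3LYP-D3(BJ)/def2-SVP in the gas phase, energies are told in electronic energy and a barrier is measured from the separated molecules, save where something else is named. The electronic distortion energy of partner A at B3LYP-D3(BJ)/def2-SVP in the gas phase, 19.4 kcal/mol, is larger than that of partner B, 9.0 kcal/mol. Against that stands an electronic interaction energy of -20.2 kcal/mol between the two distorted partners at the transition state at B3LYP-D3(BJ)/def2-SVP in the gas phase. How do these pieces of the balance combine? The 19.4 kcal/mol of electronic energy to distort partner A, the 9.0 kcal/mol of electronic energy to distort partner B and the electronic interaction energy of -20.2 kcal/mol between them add up to the barrier of 8.2 kcal/mol in electronic energy above the separated molecules at B3LYP-D3(BJ)/def2-SVP in the gas phase.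

How high is the climb at our chosen level? The calculation gives a barrier that comes to 7.7 kcal/mol in electronic energy above the separated molecules at PBE0-D3(BJ)/def2-SVP//B3LYP-D3(BJ)/def2-SVP in the gas phase. And where does the step end? Next comes a reaction energy that comes to -43.1 kcal/mol in electronic energy between the separate, relaxed molecules of the two sides at PBE0-D3(BJ)/def2-SVP//B3LYP-D3(BJ)/def2-SVP in the gas phase.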